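`c1ccc([N-:6][N+:3]#[CH:2])cc1.CC[N:8]=[C:7]=[S:4]`

Two bonds have to be made in this step, C2-S4 and N6-C7, and the reaction as drawn is `c1ccc([N-:6][N+:3]#[CH:2])cc1.CC[N:8]=[C:7]=[S:4]>>CC/[N:8]=[c:7]1\[n:6](-c2ccccc2)[n:3][cH:2][s:4]1`. No bond is drawn as breaking outright: all the atoms that start out joined stay joined.

One molecule, `[CH:2]#[N+:3][N-:6]c1ccccc1`, is a chain of three atoms attached to a phenyl ring. C2 stands at the open end of the chain and carries its one hydrogen. C2 is triple-bonded to N3, which bears the formal positive charge. N3 is joined by a single bond to N6, which bears the formal negative charge and the phenyl ring. The other molecule, `CC[N:8]=[C:7]=[S:4]`, has C7 in the middle, double-bonded to S4 on one side and to N8 on the other, and N8 carries the ethyl group.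

The atoms that take up new bonds in the phenyl-bearing molecule are C2 and N6, the two ends of the chain, with N3 between them. In the other molecule they are S4 and C7, neighbours joined by a double bond. The product, `CC/[N:8]=[c:7]1/[s:4][cH:2][n:3][n:6]1-c1ccccc1`, has a five-membered ring. That ring is built from C2, N3, N6, C7 and S4. N8 stays outside it, on C7, with its ethyl group; the phenyl ring stays on N6, and the hydrogen stays on C2.

As drawn, from left to right, this step is a 1,3-dipolar cycloaddition of a nitrile imine to an isothiocyanate.

Unless something else is named, an energy here is an electronic energy at B3LYP-D3(BJ)/def2-SVP in the gas phase and a barrier is counted from the complex of the two partners. By bond order is meant the Wiberg bond order in the IAO basis, by charge the IAO charge. The two distances to watch along the path are those from C2 to S4 and from N6 to C7. At 1% of the stretch of the path in which the bonds change, the electronic energy at B3LYP-D3(BJ)/def2-SVP in the gas phase is 11.3 kcal/mol above the complex of the two partners, with C2-S4 at 2.69 Å (bond order 0.10), N6-C7 at 2.88 Å (0.03).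

Where on the path does the transition state lie? The transition state is reached at 30% of the stretch of the path in which the bonds change. The climb to that saddle point comes out as a 17.9 kcal/mol barrier in electronic energy above the complex of the two partners at B3LYP-D3(BJ)/def2-SVP in the gas phase. Beside it stands an 18.6 kcal/mol barrier in electronic energy above the complex of the two partners at ωB97M-V/def2-TZVP//B3LYP-D3(BJ)/def2-SVP in the gas phase.

How far have the two forming bonds come by the saddle point, counted in bond order? The two forming bonds have made 29% of their change in bond order at the transition state, on average: by that measure (under 40% early, over 60% late) it is early; where it lies on the way, in per cent of the stretch, is another measure.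

Which of the two has come further there? C2-S4 is further along than N6-C7 at the transition state.

Do C2-S4 and N6-C7 change together, or one after the other? Along the path C2-S4 changes before N6-C7. C2-S4 is half changed at 32% of the stretch of the path in which the bonds change, and N6-C7 is half changed at 70% of that stretch. The path runs in one stage.

For the next look, take N6 and C7, and beside them C2 and S4. At 75% of the stretch of the path in which the bonds change, the electronic energy at B3LYP-D3(BJ)/def2-SVP in the gas phase is 1.8 kcal/mol above the complex of the two partners, with C2-S4 at 1.79 Å (bond order 1.00), N6-C7 at 1.94 Å (0.60). At 75% of that stretch the path is not yet at its end: the energy there lies 35.5 kcal/mol above the minimum at the product end of the path. The step has a reaction energy that comes to -33.7 kcal/mol in electronic energy between the minima at the two ends of the path at B3LYP-D3(BJ)/def2-SVP in the gas phase.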